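In `c1ccc(O/[CH:5]=[CH:9]/[CH:8]=[CH2:2])cc1` a phenoxy group sits on C5, which starts a chain of four carbons running through C9 and C8 to a methylene end at C2. In `CC(=O)[C:4]#[CH:6]` an acetyl group sits on C4, one carbon of the triple bond, and the other carbon, C6, carries a hydrogen. The whole step is drawn as `c1ccc(O/[CH:5]=[CH:9]/[CH:8]=[CH2:2])cc1.CC(=O)[C:4]#[CH:6]>>CC(=O)[C:4]1=[CH:6][CH2:2][CH:8]=[CH:9][C@H:5]1Oc1ccccc1`. Across the arrow, C2-C6 forms and C5-C4 forms. The ring closed by these two new bonds has six carbons, and C5 and C4, the carriers of the phenoxy and acetyl groups, are neighbours in it. In the same drawing C8-C9 rises to a double bond, C2-C8 and C9-C5 each drop to a single bond, and C6-C4 remains in the ring as a double bond.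

The step drawn here, read from left to right, is a Diels-Alder reaction with an alkyne as the dienophile. Turning an acyl group about its bond to the alkyne carbon can give more than one saddle point, and only one of them is given here, so its barrier is not shown to be the lowest; in a check of twelve reactions of ester and ketone alkynes (b3lyp-d3bj with def2-svp, three starts each, one group turned) two or three were found, the next about as high as the lowest on ten.

From these structures one would expect the stiff triple bond to demand extra distortion at the transition state. The forecaster reasoned that the acceptor on the alkyne and the donor on the diene should narrow the frontier orbital gap and so lower the barrier. The forecaster expected a further cost from lost conjugation between the phenoxy oxygen and the diene. The forecaster judged that turning two pi bonds into two new sigma bonds would be strongly exothermic. It reasoned that alkyne cycloadditions should be more exothermic than alkene ones because the pi component of a triple bond would be weaker.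

Putting a number on the climb needs a convention: unless something else is named, barriers are counted from the separated molecules and given in electronic energy, in the gas phase, at ωB97M-V/def2-TZVP//B3LYP-D3(BJ)/def2-SVP. The calculation finds a 15.6 kcal/mol barrier at ωB97M-V/def2-TZVP//B3LYP-D3(BJ)/def2-SVP in the gas phase, in electronic energy, above the separated molecules. The blind forecast of 22.0 kcal/mol for the barrier in electronic energy above the separated molecules at ωB97M-V/def2-TZVP//B3LYP-D3(BJ)/def2-SVP in the gas phase came out 6.4 kcal/mol too high.

A second starting point lies at the reactant end of the path, where the two partners sit as a complex. The same saddle point then carries an 18.4 kcal/mol barrier at ωB97M-V/def2-TZVP//B3LYP-D3(BJ)/def2-SVP in the gas phase, in electronic energy, above the complex of the two partners. The distance between these two zeros can be read at the level of the geometries too. Counted from the complex of the two partners the barrier in electronic energy at B3LYP-D3(BJ)/def2-SVP in the gas phase is 4.7 kcal/mol higher than counted from the separated molecules. Keep basis-set superposition in mind: with a double-zeta basis, partners that sit close use each other's basis functions, so the complex and the saddle point both come out a few kcal/mol too low relative to the separated molecules.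

With the geometries held fixed, the next thing to vary is the method. One set of structures, the saddle point and the minima on both sides as optimised at B3LYP-D3(BJ)/def2-SVP, gives a barrier in electronic energy above the separated molecules in the gas phase of 7.5 kcal/mol at B3LYP-D3(BJ)/def2-SVP, 6.4 kcal/mol at B3LYP-D3(BJ)/6-31G(d), 11.5 kcal/mol at M06-2X/6-31G(d) and 15.6 kcal/mol at ωB97M-V/def2-TZVP. Read as a shift, set against B3LYP-D3(BJ)/def2-SVP, B3LYP-D3(BJ)/6-31G(d)//B3LYP-D3(BJ)/def2-SVP lowers the barrier, counted from the separated molecules, by 1.1 kcal/mol; both barriers are in electronic energy in the gas phase. With a different functional, set against B3LYP-D3(BJ)/def2-SVP, M06-2X/6-31G(d)//B3LYP-D3(BJ)/def2-SVP raises the barrier, counted from the separated molecules, by 4.0 kcal/mol; both barriers are in electronic energy in the gas phase.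

Continuum solvent comes last. Going from the gas phase to a conductor-like polarizable continuum model of acetonitrile at B3LYP-D3(BJ)/def2-SVP, in electronic energy, moves the barrier, counted from the separated molecules, by 0.6 kcal/mol: the two values count as about the same; going from the gas phase to the SMD (solvation model based on density) continuum model of acetonitrile at B3LYP-D3(BJ)/def2-SVP, in electronic energy, moves the barrier, counted from the separated molecules, by 0.5 kcal/mol: the two values count as about the same. With the second medium, going from the gas phase to a conductor-like polarizable continuum model of toluene at B3LYP-D3(BJ)/def2-SVP, in electronic energy, moves the barrier, counted from the separated molecules, by 0.4 kcal/mol: the two values count as about the same; going from the gas phase to the SMD (solvation model based on density) continuum model of toluene at B3LYP-D3(BJ)/def2-SVP, in electronic energy, moves the barrier, counted from the separated molecules, by 0.7 kcal/mol: the two values count as about the same.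

The step closes with a reaction energy of -65.2 kcal/mol at ωB97M-V/def2-TZVP//B3LYP-D3(BJ)/def2-SVP in the gas phase, in electronic energy, between the separate, relaxed molecules of the two sides. The blind forecast of -42.0 kcal/mol for the reaction energy in electronic energy between the separate, relaxed molecules of the two sides at ωB97M-V/def2-TZVP//B3LYP-D3(BJ)/def2-SVP in the gas phase came out 23.2 kcal/mol too high. The path itself has a reaction energy of -62.0 kcal/mol at ωB97M-V/def2-TZVP//B3LYP-D3(BJ)/def2-SVP in the gas phase, in electronic energy, between the minima at the two ends of the path. The same pair of minima shows a reaction energy of -61.7 kcal/mol at B3LYP-D3(BJ)/def2-SVP in the gas phase, in electronic energy, between the minima at the two ends of the path.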